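How far have the two new ring bonds come by the time this step reaches its transition state? The reaction as drawn is `C[N-:3][N+:4]#[C:9]C1CCCC1.COC(=O)[C:6]#[N:5]>>COC(=O)[c:6]1[n:3](C)[n:4][c:9](C2CCCC2)[n:5]1`. As drawn, from left to right, this step is a 1,3-dipolar cycloaddition of a nitrile imine to a cyano group. Partner A is `C[N-:3][N+:4]#[C:9]C1CCCC1`, which bears N3, N4 and C9, and partner B is `COC(=O)[C:6]#[N:5]`, which bears N5 and C6.

Start with the drawing. N3 carries a methyl group and the formal negative charge. N4 carries the formal positive charge and is triple-bonded to C9, and C9 bears the cyclopentyl ring. In partner B, C6 carries the ester group and is triple-bonded to N5. Two bonds form, C9-N5 and N3-C6. The product holds a new five-membered ring. Neither C9-N4 nor N5-C6 is a triple bond in the product.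

That leaves several things open. How close are the reacting atoms at the top of the climb? Does one new bond run ahead of the other? Which partner hands charge to the other? And how high is the climb?

Take the distances. The forming bonds come in at 2.20 Å for C9-N5 and 2.23 Å for N3-C6 at the transition state. For comparison, the finished ring has a C9-N5 distance of 1.36 Å at the product end of the path and an N3-C6 distance of 1.36 Å.

Distances alone give only part of the answer, and bond orders give the rest. Charges are IAO charges and bond orders are Wiberg bond orders in the IAO basis, at B3LYP-D3(BJ)/def2-SVP. The two new bonds show C9-N5 with a bond order of 0.24 at the transition state and N3-C6 with a bond order of 0.23. The two old triple bonds, at the same point, show C9-N4 with a bond order of 2.15 and N5-C6 with a bond order of 2.59. As for the opening question, on average the two forming bonds stand at 18% of their change in bond order. N3-C6 and C9-N5 are about equally far along at the transition state. Where does that put the saddle point between the two ends? The transition state is early, and the path has a single stage.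

Now the direction of electron flow. The frontier orbitals of the separate partners offer two possible pairings, and the gap from the HOMO of partner B to the LUMO of partner A at B3LYP-D3(BJ)/def2-SVP, 8.7 eV, is larger than the gap from the HOMO of partner A to the LUMO of partner B at B3LYP-D3(BJ)/def2-SVP, 3.5 eV. The charges at the saddle point settle the direction: partner A has given up 0.18 e of charge at the transition state, and partner B has taken up 0.18 e of charge at the transition state.

That leaves the energy. The level is ωB97M-V/def2-TZVP//B3LYP-D3(BJ)/def2-SVP in the gas phase, the energies are given in electronic energy and a barrier is counted from the complex of the two partners, unless something else is named. The calculation puts the climb at a barrier of 8.9 kcal/mol in electronic energy above the complex of the two partners at ωB97M-V/def2-TZVP//B3LYP-D3(BJ)/def2-SVP in the gas phase. The step ends with a reaction energy that comes to -86.2 kcal/mol in electronic energy between the minima at the two ends of the path at ωB97M-V/def2-TZVP//B3LYP-D3(BJ)/def2-SVP in the gas phase.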